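`Fc1ccccc1[C:1]#[N+:5][S-:3].c1coc([C:9]#[CH:2])n1>>Fc1ccccc1-[c:1]1[n:5][s:3][c:9](-c2ncco2)[cH:2]1`

`COC(=O)C[C:1]#[N+:5][S-:3].c1coc([C:9]#[CH:2])n1>>COC(=O)C[c:1]1[n:5][s:3][c:9](-c2ncco2)[cH:2]1`

Each of the two reactions drawn here, read from left to right, is a 1,3-dipolar cycloaddition of a nitrile sulfide to an alkyne.

One group on C1 is the entire difference between the two drawings. In the 2-fluorophenyl member, C1 carries a benzene ring directly, with a fluorine on the ring carbon next to the point of attachment. In the (methoxycarbonyl)methyl member, C1 carries a methylene carbon, and that methylene bears a methyl ester. The rest is shared. Each nitrile sulfide is a chain of C1, N5 and S3, drawn with a triple bond between C1 and N5, a positive charge on N5 and a negative charge on S3. The partner in both reactions is the same alkyne, with a triple bond between C2 and C9. C2 is the terminal carbon and holds a hydrogen; C9 holds an oxazole ring, attached through the ring carbon that stands between nitrogen and oxygen. Two bonds form, C1-C2 and S3-C9, and no bond breaks. The changed group stands directly on C1, a reacting atom that takes one of the new bonds. The atoms C1, N5, S3, C9 and C2 close a five-membered ring, and each product is a neutral isothiazole with no formal charges. It holds the oxazole on C9, a hydrogen on C2, and on C1 either the 2-fluorophenyl group or the (methoxycarbonyl)methyl group.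

Both kinds of energy are computed on one set of geometries, optimised at B3LYP-D3(BJ)/def2-SVP, with the harmonic frequencies from there; no lower barrier is named where the two lie within 1.0 kcal/mol; for either member a barrier is the height above the separated molecules; the level B3LYP-D3(BJ)/def2-SVP and the gas phase apply to every barrier here; 298.15 K and 1 atm, ideal gas, are the conditions of the free energies; at the saddle point the two molecules move as one: of two molecules' translation and rotation only one molecule's is left, and the free energy counts that loss where the electronic energy does not.

The 2-fluorophenyl member's barrier stands at 4.6 kcal/mol and the (methoxycarbonyl)methyl member's at 2.9 kcal/mol in electronic energy; the (methoxycarbonyl)methyl member's is the lower by 1.7 kcal/mol.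

The 2-fluorophenyl member comes to a barrier of 17.2 kcal/mol in free energy, the (methoxycarbonyl)methyl member to one of 16.2 kcal/mol; with 1.0 kcal/mol between the two, the barriers are too close to call.

With the change of the kind of energy the 2-fluorophenyl member's barrier moves by +12.6 kcal/mol and the (methoxycarbonyl)methyl member's by +13.3 kcal/mol; the gap, the (methoxycarbonyl)methyl member's barrier less the 2-fluorophenyl member's, goes from -1.7 kcal/mol to -1.0 kcal/mol: a move of 0.7 kcal/mol.

Over 312 counted pairs, made of 247 reactions of this class, by size, the median move is 11.5 kcal/mol for a barrier and 0.4 kcal/mol for a gap, and eight gaps of ten move by 1.0 kcal/mol or less; where the gap is called in electronic energy, in 99 pairs, the order holds in free energy in 73, turns in none and is too close to call in 26; this pair is among those counted.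

As for a further pair of this class, the gap in electronic energy carries over to free energy as it is, within 1.0 kcal/mol in eight cases of ten; the barriers themselves move at least twice as far: 11.5 kcal/mol in the median against 0.4 kcal/mol; the 1.0 kcal/mol comes from the spread of the gaps' moves and says nothing of the error of the harmonic treatment.

This pair's gap moves by 0.7 kcal/mol, within the allowance of 1.0 kcal/mol; the order of the two is called in electronic energy and too close to call in free energy.

How often such an estimate holds was counted on some computed cases of the class; for further cases it may hold less often.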